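`FC(F)[N:6]1[C:7](c2ccccc2)=[CH:10][C:1](=[O:9])[C:3]1=[O:4]`

I start from what is drawn. Five atoms make the ring: N6, C7, C10, C1 and C3. N6 carries the difluoromethyl group. C7, next to it, carries the phenyl group. C10 carries one hydrogen. C1 and C3 are bonded to each other, and each is a carbonyl carbon: O9 sits on C1, O4 on C3.

The step as drawn is `FC(F)[N:6]1[C:7](c2ccccc2)=[CH:10][C:1](=[O:9])[C:3]1=[O:4]>>FC(F)/[N:6]=[C:7](\c1ccccc1)[CH:10]=[C:1]=[O:9].[C-:3]#[O+:4]`.

The step drawn here, read from left to right, is a loss of carbon monoxide from a pyrrole-2,3-dione to an imidoylketene.

I read the ledger off the two sides. Two bonds break: N6-C3 and C3-C1. That frees C3 with O4 as a separate molecule and opens the ring. N6-C7 rises to a double bond. C10-C7 drops to a single bond. C1-C10 rises to a double bond. C3-O4 rises to a triple bond. That settles the bonds, and I move on.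

Now the open questions. How high is the saddle point of this step? What does each level say about that height? What energy lies between the two sides?

The saddle point and the minima on both sides were optimised at B3LYP-D3(BJ)/def2-SVP. I keep those geometries. Every other level here is a single point on them.

Unless something else is named, an energy here is an electronic energy at B3LYP-D3(BJ)/def2-SVP in the gas phase and a barrier is counted from the reactant at its lowest located minimum. I begin with the level of the geometries, where the calculation gives a 43.3 kcal/mol barrier above the reactant at its lowest located minimum, in electronic energy at B3LYP-D3(BJ)/def2-SVP in the gas phase. The first single point comes out with a 43.5 kcal/mol barrier above the reactant at its lowest located minimum, in electronic energy at B3LYP/def2-SVP//B3LYP-D3(BJ)/def2-SVP in the gas phase. The second single point comes out with a 44.0 kcal/mol barrier above the reactant at its lowest located minimum, in electronic energy at ωB97X-D/def2-TZVP//B3LYP-D3(BJ)/def2-SVP in the gas phase.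

Now the two sides of the step, in the same order of levels. I begin again with the level of the geometries, which yields a reaction energy of 38.6 kcal/mol between the separate, relaxed molecules of the two sides, in electronic energy at B3LYP-D3(BJ)/def2-SVP in the gas phase. Next I write down a reaction energy of 34.7 kcal/mol between the separate, relaxed molecules of the two sides, in electronic energy at B3LYP/def2-SVP//B3LYP-D3(BJ)/def2-SVP in the gas phase. Last on my list stands a reaction energy of 30.8 kcal/mol between the separate, relaxed molecules of the two sides, in electronic energy at ωB97X-D/def2-TZVP//B3LYP-D3(BJ)/def2-SVP in the gas phase.

I return to the barrier and set each single point against the level of the geometries. I take the first single point.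

With B3LYP-D3(BJ)/def2-SVP as the reference, B3LYP/def2-SVP//B3LYP-D3(BJ)/def2-SVP moves the barrier, counted from the reactant at its lowest located minimum, by no more than 0.2 kcal/mol, in electronic energy in the gas phase: the two values count as about the same.

Then I take the second.

With B3LYP-D3(BJ)/def2-SVP as the reference, ωB97X-D/def2-TZVP//B3LYP-D3(BJ)/def2-SVP moves the barrier, counted from the reactant at its lowest located minimum, by no more than 0.7 kcal/mol, in electronic energy in the gas phase: the two values count as about the same.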